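In `CC[N+:1](=[CH2:2])[O-:7].FC(F)(F)[C:6]#[C:9]C(F)(F)F>>CC[N:1]1[CH2:2][C:6](C(F)(F)F)=[C:9](C(F)(F)F)[O:7]1`, an ethyl group sits on N1, the nitrogen that bears the formal positive charge, and the same atom carries the two reacting ends of the nitrone: the methylene end C2, joined to N1 by a double bond, and O7, joined to N1 by a single bond and bearing the formal negative charge. Each alkyne carbon, C6 and C9, carries one trifluoromethyl group and no other substituent, and the two are joined by a triple bond. As drawn, from left to right, this step is a 1,3-dipolar cycloaddition of a nitrone to an alkyne. The two ends of the alkyne are alike as drawn, so pairing C2 with C9 and O7 with C6 leads to the same structure. Two bonds form: C2-C6 joins the methylene end to one alkyne carbon, and O7-C9 joins the oxygen to the other. C2-N1 drops to a single bond, and C6-C9 drops to a double bond. The product holds a new ring of five members: the nitrone gives it N1, C2 and O7, the alkyne gives it C6 and C9, and N1 and O7 no longer bear a formal charge. On geometries from B3LYP-D3(BJ)/def2-SVP throughout: electronic energies in the gas phase, with barriers from the complex of the two partners. From M06-2X/def2-TZVP to ωB97M-V/def2-TZVP this step's barrier goes from 9.5 kcal/mol to 8.4 kcal/mol: by -1.1 kcal/mol. Eight of ten of the 55 steps of its class computed alike show a move between -2.1 kcal/mol and -1.0 kcal/mol, with a median of -1.4 kcal/mol: this step lies inside that span. The barrier at ωB97M-V/def2-TZVP of a next step computed alike is estimated by its barrier at M06-2X/def2-TZVP with the class's median added, give or take 0.7 kcal/mol: in the class itself that held for eight of ten or more of the steps. If nothing is added, this step's barrier at M06-2X/def2-TZVP is 1.1 kcal/mol off the one at ωB97M-V/def2-TZVP; after the median is added the sum, 8.1 kcal/mol, stands 0.3 kcal/mol away, within the allowance. This step is one of the 55 steps counted.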